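In `C[C@@:6]12[N:4]=[N:9][C@@H:7](C(c3cccs3)=[CH:2]1)[N:5]=[N:1]2>>C[c:6]1[n:4][n:9][cH:7]c(-c2cccs2)[cH:2]1.[N:5]#[N:1]` no new link between atoms has to be made, and two bonds have to be broken: C6-N1 and N5-C7. The step drawn here, read from left to right, is a retro-Diels-Alder loss of dinitrogen from the bicyclic adduct of an azine and an alkyne. The reactant is a bicycle of three six-membered rings, with C6 and C7 as its bridgeheads. Three two-atom links run between them: N1 and N5, double-bonded to each other; N4 and N9, also double-bonded to each other; and C2, double-bonded to the ring carbon that carries the thiophene ring. C6 carries the methyl group and is bonded to N1, N4 and C2. C7 carries one hydrogen and is bonded to N5, N9 and the thiophene-bearing carbon. C2 also carries one hydrogen. The thiophene ring is attached through its carbon next to sulfur. With C6-N1 and N5-C7 broken, N1 and N5 leave as dinitrogen, and N1-N5 rises to a triple bond. The new ring in the other product is a pyridazine with N4 and N9 adjacent, and C6-N4, C6-C2 and C7-N9 gain double-bond character. Counted from the reactant at its lowest located minimum: electronic energies, gas phase, geometries from B3LYP-D3(BJ)/def2-SVP throughout. Between B3LYP-D3(BJ)/def2-SVP and B3LYP-D3(BJ)/def2-TZVP this step's barrier moves by -0.4 kcal/mol: from 1.1 kcal/mol to 0.7 kcal/mol. The moves of 54 steps computed alike in its class have the median -0.5 kcal/mol; eight of ten moves range from -0.6 kcal/mol to -0.4 kcal/mol: this step lies at the upper edge of that span. For a next step of this class computed alike, add the class's median to its barrier at B3LYP-D3(BJ)/def2-SVP and allow 0.1 kcal/mol either way for the barrier at B3LYP-D3(BJ)/def2-TZVP: among the steps counted the allowance covered eight of ten or more. With no median added, this step's two barriers, 1.1 kcal/mol and 0.7 kcal/mol, are 0.4 kcal/mol apart; the class's median added gives a sum of 0.6 kcal/mol, 0.1 kcal/mol away: within the allowance. The 54 steps counted include this step.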